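Here is the step as drawn: `c1c(cc(c(NS(c2ccc(Cl)cc2)(=O)=O)c1)/[NH+:6]=[C:1](/c1ccc(F)cc1)C)C.[c:4]1(C)[cH:2]cc[nH:7]1.c1cccc(OP(Oc2ccccc2)(=O)[O-])c1>>[C@:1](c1ccc(cc1)F)([C@H:2]1[C:4](C)=[NH+:7]C=C1)(C)[NH:6]c1cc(ccc1NS(c1ccc(cc1)Cl)(=O)=O)C.c1ccc(OP([O-])(=O)Oc2ccccc2)cc1`. I look at the reacting atoms one by one. C1 carries a methyl group and a fluorophenyl ring, and it is double-bonded to N6. N6 bears a hydrogen, the positive charge and a substituted benzene ring. C2 is a ring carbon of the pyrrole with one hydrogen on it. Its neighbour C4 carries the ring's methyl group and is bonded to the ring nitrogen N7. So both C1 and C2 have a methyl group on them or next to them. The diphenyl phosphate stands on both sides, drawn unchanged.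

The change drawn is an addition of an indole or pyrrole to an iminium ion, with a phosphate beside both.

Now I list the bonds. One bond forms: C1-C2. No bond breaks. C1-N6 becomes single. C2-C4 becomes single. C4-N7 turns into a double bond. In the product the positive charge sits on N7.

For the bonds I use one measure: bond orders are Wiberg's, taken from GFN2-xTB. How long is the new bond at the saddle point, and what is its bond order? The optimised structure shows C1-C2 measuring 1.89 Å in the transition state, with a bond order of 0.53 for C1-C2. What about the three bonds that change order? I find a bond order of 1.22 for C1-N6, a bond order of 1.17 for C2-C4 and a bond order of 1.47 for C4-N7. And the new bond in the product? There I have C1-C2 at 1.63 Å at the product end of the path.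

Now I turn to energies. The origin of both energies and geometries is OrbMol v2, which is a neural network potential. For what comes next, energies are gas-phase electronic energy, measured from the path's first minimum, unless noted; in that minimum the molecules lie together as a single complex. How high is the step? The calculation returns a barrier of 21.0 kcal/mol. Where does it end? Computed, the step has a reaction energy of 18.5 kcal/mol between the two end minima, where the products remain together as an ion pair. The barrier belongs to one initial conformer. The potential aims to copy ωB97M-V with def2-TZVPD. The energy of the saddle point was raised by four tenths of a kcal/mol, to match DFT on related steps.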